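`CN=[C:6]=[N:4]C.N#Cc1cccc([C:3](=[O:7])[OH:5])c1`

The one change sits on C3, the carboxyl carbon of the acid. There it is a 3-cyanophenyl group in `N#Cc1cccc(C(=O)O)c1` and a dimethoxymethyl group in `COC(OC)C(=O)O`. The other molecule is the same in both reactions: `CN=C=NC`.

What happens to these molecules? For the 3-cyanophenyl member the reaction as drawn is `CN=[C:6]=[N:4]C.N#Cc1cccc([C:3](=[O:7])[OH:5])c1>>C/N=[C:6](/[NH:4]C)[O:7][C:3](c1cccc(C#N)c1)=[O:5]`, and for the dimethoxymethyl member it is `CN=[C:6]=[N:4]C.COC(OC)[C:3](=[O:7])[OH:5]>>C/N=[C:6](/[NH:4]C)[O:7][C:3](C(OC)OC)=[O:5]`. In each, N4-H5 forms, C6-O7 forms and O5-H5 breaks. C3-O5 rises to a double bond, while O7-C3 and N4-C6 each drop to a single bond. C3 keeps the same neighbours throughout, and the varied group stands right beside the carbon joined to O5 and O7, the two oxygens that take part. This group is therefore next to a reacting centre, with its own bonds untouched.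

How high is the barrier in each member? What follows is electronic energy at ωB97M-V/def2-TZVP on geometries from B3LYP-D3(BJ)/def2-SVP in the gas phase wherever nothing else is named, with each barrier counted from the separated molecules. In the calculation, going from the 3-cyanophenyl member to the dimethoxymethyl member raises the barrier in electronic energy above the separated molecules at ωB97M-V/def2-TZVP//B3LYP-D3(BJ)/def2-SVP in the gas phase by 1.6 kcal/mol, from 3.8 kcal/mol to 5.4 kcal/mol.

What does each transition state look like, bond by bond? By bond order is meant the Wiberg bond order in the IAO basis, at B3LYP-D3(BJ)/def2-SVP. Begin with O5-H5, the bond on an oxygen attached to C3, and set it beside N4-H5, the other bond to the moving hydrogen. For this pair, at the transition state of the 3-cyanophenyl member, O5-H5 and N4-H5 are about equally far along. Likewise, O5-H5 and N4-H5 are about equally far along at the transition state of the dimethoxymethyl member.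

Then comes C6-O7, the bond from the other oxygen on C3 to the second molecule. Measured against the bond that breaks, at the transition state of the 3-cyanophenyl member, O5-H5 is further along than C6-O7. In the other reaction, O5-H5 is further along than C6-O7 at the transition state of the dimethoxymethyl member.

How does C6-O7 stand against the new bond to hydrogen? Here N4-H5 is further along than C6-O7 at the transition state of the 3-cyanophenyl member. The second reaction reads alike: N4-H5 is further along than C6-O7 at the transition state of the dimethoxymethyl member.

Where on the path does each saddle point stand? In the calculation, the transition state is central in both members.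

And how do the two compare in progress, bond by bond and overall? On these measures, the two members are about the same in the mean share of their change in bond order that the three forming and breaking bonds have made, the share of its change in bond order that N4-H5 has made, the share of its change in bond order that C6-O7 has made, the share of its change in bond order that O5-H5 has made and the synchronicity, all at the transition state.

Where does each step end? Once the new molecule has relaxed, the reaction energy in electronic energy between the separate, relaxed molecules of the two sides at ωB97M-V/def2-TZVP//B3LYP-D3(BJ)/def2-SVP in the gas phase for the 3-cyanophenyl member, -18.5 kcal/mol, and that for the dimethoxymethyl member, -19.0 kcal/mol, are about the same.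

How far does the effect on the barrier hang on the method? Taken from the geometry calculation alone, the barrier in electronic energy above the separated molecules at B3LYP-D3(BJ)/def2-SVP in the gas phase for the 3-cyanophenyl member, -1.7 kcal/mol, is lower than that for the dimethoxymethyl member, -0.5 kcal/mol.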